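Let us read the groups off the board in `COC(=O)[N:6]=[N+:9]=[N-:8].COC(OC)[C:5](C)=[CH2:7]>>COC(=O)[N:6]1[N:9]=[N:8][C@@:5](C)(C(OC)OC)[CH2:7]1`. On the azide, N6 carries the methoxycarbonyl group, N9 is the middle nitrogen and N8 the terminal one. On the alkene, C5 carries a methyl group and a dimethoxymethyl group, while C7 is a bare methylene end. N6-C7 and N8-C5 are the two new bonds, and the product holds a five-membered ring of N6, N9, N8, C5 and C7.

The step drawn here, read from left to right, is a 1,3-dipolar cycloaddition of an azide to an alkene.

The forecaster expected the ester group to make the azide a more electron-poor partner and lower the barrier. It reasoned that the mildly electron-rich alkene would help as well. Against that, the forecaster reasoned that the two groups on C5 would hinder the approach of N8 and raise the barrier somewhat. Bending the azide toward the ring geometry should also cost some energy. For the overall change, the forecaster reasoned that two new sigma bonds would replace two pi bonds and make the step clearly downhill. It expected a loss of conjugation with the ester and the new ring with its quaternary carbon to trim that release, but it was mistaken about that loss, since the lone pair on N6 stays conjugated with the ester carbonyl in the product.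

We need one convention for everything we write next: unless the sentence names something else, read every energy as electronic energy at ωB97M-V/def2-TZVP on geometries from B3LYP-D3(BJ)/def2-SVP in the gas phase and every barrier as measured from the separated molecules. The saddle point stands at a 19.6 kcal/mol barrier above the separated molecules, in electronic energy at ωB97M-V/def2-TZVP//B3LYP-D3(BJ)/def2-SVP in the gas phase. For the height of this climb, the blind forecast of 21.0 kcal/mol for the barrier in electronic energy above the separated molecules at ωB97M-V/def2-TZVP//B3LYP-D3(BJ)/def2-SVP in the gas phase proved 1.4 kcal/mol too high, which counts as a hit.

Now we go through the kinds of energy. With the zero-point term in place, we write a 20.5 kcal/mol barrier above the separated molecules, in electronic energy with zero-point energy at ωB97M-V/def2-TZVP//B3LYP-D3(BJ)/def2-SVP in the gas phase. Enthalpy gives us a 20.2 kcal/mol barrier above the separated molecules, in enthalpy at ωB97M-V/def2-TZVP//B3LYP-D3(BJ)/def2-SVP in the gas phase. The next entry on our board is a 32.8 kcal/mol barrier above the separated molecules, in free energy (harmonic, 1 atm) at ωB97M-V/def2-TZVP//B3LYP-D3(BJ)/def2-SVP in the gas phase. Swapping in the low-mode treatment leaves us with a 34.1 kcal/mol barrier above the separated molecules, in free energy (low modes after Grimme, 1 atm) at ωB97M-V/def2-TZVP//B3LYP-D3(BJ)/def2-SVP in the gas phase.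

For dissolved molecules, the standard state of a free energy is the reference in which every species stands at unit molar concentration. On that reference, the harmonic treatment brings us to a 30.9 kcal/mol barrier above the separated molecules, in free energy (harmonic, 1 M) at ωB97M-V/def2-TZVP//B3LYP-D3(BJ)/def2-SVP in the gas phase. The low-mode treatment on the same reference gives a 32.2 kcal/mol barrier above the separated molecules, in free energy (low modes after Grimme, 1 M) at ωB97M-V/def2-TZVP//B3LYP-D3(BJ)/def2-SVP in the gas phase.

Now we move the zero. From the other starting point, we find a 25.5 kcal/mol barrier above the complex of the two partners, in electronic energy at ωB97M-V/def2-TZVP//B3LYP-D3(BJ)/def2-SVP in the gas phase. The same saddle point also stands at a 27.1 kcal/mol barrier above the complex of the two partners, in free energy (harmonic, 1 atm) at ωB97M-V/def2-TZVP//B3LYP-D3(BJ)/def2-SVP in the gas phase. Counted from the complex of the two partners the barrier in electronic energy at B3LYP-D3(BJ)/def2-SVP in the gas phase is 8.7 kcal/mol higher than counted from the separated molecules. Keep basis-set superposition in mind: with a double-zeta basis, partners that sit close use each other's basis functions, so the complex and the saddle point both come out a few kcal/mol too low relative to the separated molecules.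

Where does the step lead? The calculation lands on a reaction energy that comes to -32.8 kcal/mol between the separate, relaxed molecules of the two sides, in electronic energy at ωB97M-V/def2-TZVP//B3LYP-D3(BJ)/def2-SVP in the gas phase. The blind forecast of -24.0 kcal/mol for the reaction energy in electronic energy between the separate, relaxed molecules of the two sides at ωB97M-V/def2-TZVP//B3LYP-D3(BJ)/def2-SVP in the gas phase proved 8.8 kcal/mol too high. We also write a reaction energy that comes to -25.9 kcal/mol between the minima at the two ends of the path, in electronic energy at ωB97M-V/def2-TZVP//B3LYP-D3(BJ)/def2-SVP in the gas phase. The board ends with a reaction energy that comes to -21.4 kcal/mol between the minima at the two ends of the path, in electronic energy at B3LYP-D3(BJ)/def2-SVP in the gas phase.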